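`C[Si](C)(C)/[CH:8]=[CH:5]/[CH2:2][O:3][C:6](C)=[CH2:4]`

Six atoms carry every change in this step: C8, C5, C2, O3, C6 and C4. In the reactant `C[Si](C)(C)/[CH:8]=[CH:5]/[CH2:2][O:3][C:6](C)=[CH2:4]` they make an open chain, with the trimethylsilyl group on C8 at one end and the methylene carbon C4 at the other end.

What has to happen to reach `C[Si](C)(C)[C@@H:8]([CH2:4][C:6](C)=[O:3])[CH:5]=[CH2:2]`? C4-C8 forms and O3-C2 breaks. C6-O3 rises to a double bond and C2-C5 rises to a double bond. C4-C6 drops to a single bond and C5-C8 drops to a single bond. The silyl group stays on C8, which now also holds the new carbon chain.

What shape does the saddle point take? There the reacting atoms form a ring of six atoms, a chair. This geometry, like the minima on both sides, was optimised at B3LYP-D3(BJ)/def2-SVP in the gas phase; each further level is a single point on those structures.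

How high is the barrier, and how does its value depend on the level that is named with it? A convention comes before any value: energies are given in electronic energy at B3LYP-D3(BJ)/def2-SVP in the gas phase, unless something else is named, and a barrier is counted from the reactant at its lowest located minimum.

At the geometry's own level the step has a barrier in electronic energy above the reactant at its lowest located minimum at B3LYP-D3(BJ)/def2-SVP in the gas phase that comes to 25.9 kcal/mol.

What does the same method give once its dispersion term is left out? The answer is a barrier in electronic energy above the reactant at its lowest located minimum at B3LYP/def2-SVP//B3LYP-D3(BJ)/def2-SVP in the gas phase that comes to 32.0 kcal/mol.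

And the remaining level? Here the calculation finds a barrier in electronic energy above the reactant at its lowest located minimum at ωB97M-V/def2-TZVP//B3LYP-D3(BJ)/def2-SVP in the gas phase that comes to 31.9 kcal/mol.

What is the energy of the reaction itself? The geometry's own level yields a reaction energy in electronic energy between the separate, relaxed molecules of the two sides at B3LYP-D3(BJ)/def2-SVP in the gas phase that comes to -19.8 kcal/mol. Next stands a reaction energy in electronic energy between the separate, relaxed molecules of the two sides at B3LYP/def2-SVP//B3LYP-D3(BJ)/def2-SVP in the gas phase that comes to -14.7 kcal/mol. The remaining level has a reaction energy in electronic energy between the separate, relaxed molecules of the two sides at ωB97M-V/def2-TZVP//B3LYP-D3(BJ)/def2-SVP in the gas phase that comes to -18.8 kcal/mol.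

Which shifts of the barrier belong to these levels? For the dispersion term, at B3LYP-D3(BJ)/def2-SVP, in electronic energy, the D3(BJ) dispersion term lowers the barrier, counted from the reactant at its lowest located minimum, by 6.1 kcal/mol.

For the other level, set against B3LYP-D3(BJ)/def2-SVP, ωB97M-V/def2-TZVP//B3LYP-D3(BJ)/def2-SVP raises the barrier, counted from the reactant at its lowest located minimum, by 6.0 kcal/mol, both in electronic energy in the gas phase.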